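`C=[C:9](N)/[C:5](=[C:8](\C)N)[NH2:4]`

Start with what you can read off the drawing: which groups sit on or next to the reacting atoms? C9 carries an amino group, C8 carries an amino group and a methyl group, and C5 carries the amino group whose nitrogen is N4. Four atoms have labels, three carbons and one nitrogen. The step as drawn is `C=[C:9](N)/[C:5](=[C:8](\C)N)[NH2:4]>>C=[C:9](N)[C:8](C)(N)[C-:5]=[NH2+:4]`. A carbon-carbon bond forms, a carbon-carbon bond breaks, a carbon-nitrogen single bond becomes a double bond and a carbon-carbon double bond becomes a single bond: this step and the other members of its class, steps that start from one molecule, taken from a public data set and computed anew, share this pattern of bonds. The sorting looks at the changing bonds and at which of them share an atom, at nothing beyond in the molecule; the members hold up to 10 non-hydrogen atoms. Now take the reactant: what are you looking at? It is a diene with three amino groups. A methylene end is doubly bonded to C9, C5-C8 is the second double bond, and C5-C9 is the single bond between the two. Which partner does C9 change? C5-C9 breaks and C8-C9 forms. At C5, C5-N4 rises to a double bond and C5-C8 drops to a single bond. At the saddle point, C5, C8 and C9 form a ring, with N4 outside it. And the product? C8 now has four neighbours: C5, C9, the methyl carbon and its amino nitrogen. C5 bears just C8 and N4 and has a formal negative charge, while N4, with its two hydrogens, has a formal positive charge. The two barriers are taken from the minimum at the reactant end of the path; one level serves throughout, B3LYP-D3(BJ)/def2-SVP in the gas phase, for geometries and harmonic frequencies too; in this class one molecule passes through the saddle point. The energy that vibrations keep at absolute zero, the zero-point energy, differs between starting point and saddle point: that difference is added to the electronic barrier. The electronic barrier of this step, 68.9 kcal/mol, becomes 66.7 kcal/mol with zero-point energy: the correction amounts to -2.2 kcal/mol. Counted over 110 of the class's steps, the correction has a median of -2.0 kcal/mol; the middle four fifths reach from -2.6 kcal/mol to -1.6 kcal/mol; the step told here lies inside that range. The rule to carry over: electronic barrier less 2.0 kcal/mol gives the barrier with zero-point energy, within 0.6 kcal/mol for at least four in five counted steps. What the median correction gives here, 66.9 kcal/mol, misses the computed 66.7 kcal/mol by 0.2 kcal/mol: inside the margin.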